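Which groups sit on the reacting atoms? The reaction as drawn is `C=C[N:1]=[N+:8]=[N-:3].FC[C:6]#[CH:4]>>C=C[n:1]1[n:8][n:3][cH:4][c:6]1CF`. N1 carries the vinyl group, C6 carries the fluoromethyl group, C4 carries a hydrogen, and N3 is the terminal nitrogen. The bonds N1-C6 and N3-C4 form. The product is a five-membered ring of three nitrogens and two carbons. As drawn, from left to right, this step is a 1,3-dipolar cycloaddition of an azide to an alkyne.

What could the structures alone tell us about the cost of this step? The forecaster reasoned that the vinyl group on N1 would delocalize the azide's charge and raise the barrier a little. It reasoned that joining N3 to C4 would be electronically less favourable than the opposite orientation. The forecaster expected a further cost from the fluoromethyl group beside the vinyl group. It concluded that these effects should push the barrier up. The forecaster reasoned that two pi bonds would be traded for two sigma bonds and a new ring would form. It expected a strongly downhill reaction.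

Before any number comes one question: counted how, and from where? The setting, unless another is named: electronic energy, ωB97M-V/def2-TZVP//B3LYP-D3(BJ)/def2-SVP, the gas phase, with a barrier measured from the separated molecules. The calculation gives a 19.0 kcal/mol barrier above the separated molecules, in electronic energy at ωB97M-V/def2-TZVP//B3LYP-D3(BJ)/def2-SVP in the gas phase. On the barrier, the blind forecast of 25.0 kcal/mol for the barrier in electronic energy above the separated molecules at ωB97M-V/def2-TZVP//B3LYP-D3(BJ)/def2-SVP in the gas phase proved 6.0 kcal/mol too high.

Is bare electronic energy the quantity to quote, though? Adding the zero-point term yields a 19.7 kcal/mol barrier above the separated molecules, in electronic energy with zero-point energy at ωB97M-V/def2-TZVP//B3LYP-D3(BJ)/def2-SVP in the gas phase. The enthalpy of activation is the enthalpy difference between the saddle point and the separated molecules: electronic energy plus zero-point and thermal energy, with the pressure-volume term. Here it stands as a 19.3 kcal/mol barrier above the separated molecules, in enthalpy at ωB97M-V/def2-TZVP//B3LYP-D3(BJ)/def2-SVP in the gas phase. What does free energy say? The harmonic treatment brings a 30.9 kcal/mol barrier above the separated molecules, in free energy (harmonic, 1 atm) at ωB97M-V/def2-TZVP//B3LYP-D3(BJ)/def2-SVP in the gas phase. Treating the low modes after Grimme brings a 31.8 kcal/mol barrier above the separated molecules, in free energy (low modes after Grimme, 1 atm) at ωB97M-V/def2-TZVP//B3LYP-D3(BJ)/def2-SVP in the gas phase. The standard state is one more choice, and changing it yields a 29.0 kcal/mol barrier above the separated molecules, in free energy (harmonic, 1 M) at ωB97M-V/def2-TZVP//B3LYP-D3(BJ)/def2-SVP in the gas phase. Making both choices yields a 29.9 kcal/mol barrier above the separated molecules, in free energy (low modes after Grimme, 1 M) at ωB97M-V/def2-TZVP//B3LYP-D3(BJ)/def2-SVP in the gas phase.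

Does the functional matter when the geometries stay fixed? On the geometries optimised at B3LYP-D3(BJ)/def2-SVP, the saddle point's and those of the minima on both sides, the barrier in electronic energy above the separated molecules in the gas phase comes to 12.7 kcal/mol at B3LYP-D3(BJ)/def2-SVP, 16.4 kcal/mol at B3LYP-D3(BJ)/def2-TZVP, 21.3 kcal/mol at M06-2X/def2-TZVP, 20.7 kcal/mol at ωB97X-D/def2-TZVP and 19.0 kcal/mol at ωB97M-V/def2-TZVP. How far does each step away from the geometry's own level go? Set against B3LYP-D3(BJ)/def2-SVP, B3LYP-D3(BJ)/def2-TZVP//B3LYP-D3(BJ)/def2-SVP raises the barrier, counted from the separated molecules, by 3.7 kcal/mol; both barriers are in electronic energy in the gas phase. Next, set against B3LYP-D3(BJ)/def2-SVP, M06-2X/def2-TZVP//B3LYP-D3(BJ)/def2-SVP raises the barrier, counted from the separated molecules, by 8.6 kcal/mol; both barriers are in electronic energy in the gas phase. Then, set against B3LYP-D3(BJ)/def2-SVP, ωB97X-D/def2-TZVP//B3LYP-D3(BJ)/def2-SVP raises the barrier, counted from the separated molecules, by 8.0 kcal/mol; both barriers are in electronic energy in the gas phase.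

And where does the step lead? The calculation finds a reaction energy of -67.4 kcal/mol between the minima at the two ends of the path, in electronic energy at ωB97M-V/def2-TZVP//B3LYP-D3(BJ)/def2-SVP in the gas phase. Next comes a reaction energy of -66.5 kcal/mol between the minima at the two ends of the path, in electronic energy at B3LYP-D3(BJ)/def2-SVP in the gas phase. Beside them stands a reaction energy of -73.4 kcal/mol between the separate, relaxed molecules of the two sides, in electronic energy at ωB97M-V/def2-TZVP//B3LYP-D3(BJ)/def2-SVP in the gas phase. The blind forecast of -55.0 kcal/mol for the reaction energy in electronic energy between the separate, relaxed molecules of the two sides at ωB97M-V/def2-TZVP//B3LYP-D3(BJ)/def2-SVP in the gas phase proved 18.4 kcal/mol too high.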